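The bonds to be made and broken stand in `c1cncc(/[N:3]=[CH:8]/[C:2]2=[C:4]([CH3:1])CCC2)c1>>c1cncc([NH:3]/[CH:8]=[C:2]2/CCC[C:4]2=[CH2:1])c1`: H1-C1 breaks and H1-N3 forms. The hydrogen H1 leaves the methyl carbon C1 and ends on the imine nitrogen N3.

A chain of drawn bonds links those two atoms: C1 is joined to C4, C4 to C2, C2 to C8 and C8 to N3. As drawn, C1-C4 rises to a double bond, C4-C2 drops to a single bond, C2-C8 rises to a double bond and C8-N3 drops to a single bond. The ring on N3 is drawn alike on both sides, as are the three methylene groups of the carbon ring.

The step drawn here, read from left to right, is a [1,5] sigmatropic shift of hydrogen from a methyl group, cis to the imine carbon and facing the lone pair of nitrogen, to the nitrogen of a 1-azadiene, giving a dienamine.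

The structures fix which atoms take part. They leave several questions open. How high is the saddle point between the two ends? From which point is that height counted? What does the level of theory do to the number, and what does a continuum solvent do? Where does the step end in energy?

A height needs a convention: what follows is electronic energy at ωB97M-V/def2-TZVP on geometries from B3LYP-D3(BJ)/def2-SVP in the gas phase, with each barrier counted from the reactant at its lowest located minimum, wherever nothing else is named. For this step, the calculation finds a 33.8 kcal/mol barrier in electronic energy above the reactant at its lowest located minimum at ωB97M-V/def2-TZVP//B3LYP-D3(BJ)/def2-SVP in the gas phase.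

From where else can the count start? The path through the saddle point has a minimum of its own at the reactant end. Counted that way, the same saddle point carries a 30.9 kcal/mol barrier in electronic energy above the minimum at the reactant end of the path at ωB97M-V/def2-TZVP//B3LYP-D3(BJ)/def2-SVP in the gas phase. Both are correct quotes of one saddle point.

What does the level of theory do to the barrier? On the geometries optimised at B3LYP-D3(BJ)/def2-SVP, the saddle point's and those of the minima on both sides, the barrier in electronic energy above the reactant at its lowest located minimum in the gas phase comes to 29.1 kcal/mol at B3LYP-D3(BJ)/def2-SVP, 33.2 kcal/mol at B3LYP-D3(BJ)/6-31G(d), 34.7 kcal/mol at M06-2X/6-31G(d), 27.4 kcal/mol at PBE0-D3(BJ)/def2-SVP and 33.8 kcal/mol at ωB97M-V/def2-TZVP.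

Each of these can be set against the level at which the geometries were optimised. Take the same functional with another basis set: in electronic energy in the gas phase, the change from B3LYP-D3(BJ)/def2-SVP to B3LYP-D3(BJ)/6-31G(d)//B3LYP-D3(BJ)/def2-SVP raises the barrier, counted from the reactant at its lowest located minimum, by 4.1 kcal/mol. With functional and basis set both exchanged, in electronic energy in the gas phase, the change from B3LYP-D3(BJ)/def2-SVP to M06-2X/6-31G(d)//B3LYP-D3(BJ)/def2-SVP raises the barrier, counted from the reactant at its lowest located minimum, by 5.6 kcal/mol. With the basis set kept and the functional exchanged, in electronic energy in the gas phase, the change from B3LYP-D3(BJ)/def2-SVP to PBE0-D3(BJ)/def2-SVP//B3LYP-D3(BJ)/def2-SVP lowers the barrier, counted from the reactant at its lowest located minimum, by 1.7 kcal/mol.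

What does a continuum solvent do? Two solvents enter, each through two models. One solvent comes first: the barrier, counted from the reactant at its lowest located minimum, rises by 1.2 kcal/mol on the way from the gas phase into a conductor-like polarizable continuum model of acetonitrile, at B3LYP-D3(BJ)/def2-SVP, in electronic energy. Its second model gives this: the barrier, counted from the reactant at its lowest located minimum, rises by 1.1 kcal/mol on the way from the gas phase into the SMD (solvation model based on density) continuum model of acetonitrile, at B3LYP-D3(BJ)/def2-SVP, in electronic energy. Then the other solvent: the barrier, counted from the reactant at its lowest located minimum, moves by 0.6 kcal/mol on the way from the gas phase into a conductor-like polarizable continuum model of toluene, at B3LYP-D3(BJ)/def2-SVP, in electronic energy: the two values count as about the same. Its second model completes the set: the barrier, counted from the reactant at its lowest located minimum, moves by 0.3 kcal/mol on the way from the gas phase into the SMD (solvation model based on density) continuum model of toluene, at B3LYP-D3(BJ)/def2-SVP, in electronic energy: the two values count as about the same.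

Where does the step lead? The path has a 3.4 kcal/mol reaction energy in electronic energy between the minima at the two ends of the path at B3LYP-D3(BJ)/def2-SVP in the gas phase. It also has a 4.9 kcal/mol reaction energy in electronic energy between the minima at the two ends of the path at ωB97M-V/def2-TZVP//B3LYP-D3(BJ)/def2-SVP in the gas phase.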